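Start with what sits on the reacting atoms in `C/[CH:4]=[C:1](\C)N[CH:3]=[O:8]>>C[CH:4]1[O:8][CH:3]2N[C:1]21C`: C4 bears a methyl group and a hydrogen, C1 bears a methyl group and the nitrogen, and that nitrogen bears a hydrogen and a formyl group, whose carbon is C3, with its own hydrogen, and whose oxygen is O8. The steps of one class all share one pattern of changing bonds between the same elements; in this step a carbon-carbon bond forms, a carbon-oxygen bond forms, a carbon-carbon double bond becomes a single bond and a carbon-oxygen double bond becomes a single bond; the members are steps that start from one molecule, taken from a public data set and computed anew. Of a structure only the changing bonds, and which of them have an atom in common, decide on membership; 9 non-hydrogen atoms is the largest member's size. The reactant is an open-chain formamide with an alkene on its nitrogen, and the two double bonds that react are C1-C4 and C3-O8. The nitrogen is the single atom between C1 and C3. C1-C3 forms, joining an alkene carbon to the formyl carbon, and C4-O8 forms, joining the other alkene carbon to the formyl oxygen. C1-C4 drops to a single bond, and C3-O8 drops to a single bond. At the saddle point the reacting atoms form a ring of four atoms. The product has two new rings that share C1-C3: a four-membered ring closed through O8 and C4, and a three-membered ring closed through the nitrogen. C1 now bears four non-hydrogen neighbours, C3 and C4 bear one hydrogen each, and O8 is a ring oxygen. Gas phase, electronic energies, barriers from the minimum at the reactant end of the path; the geometries come from B3LYP-D3(BJ)/def2-SVP. At B3LYP/def2-SVP this step's barrier is 92.3 kcal/mol, at B3LYP-D3(BJ)/def2-SVP 91.9 kcal/mol: a move by -0.4 kcal/mol. The 118 steps of its class computed alike show -0.4 kcal/mol in the median for that change, eight of ten between -0.9 kcal/mol and +0.4 kcal/mol: this step lies inside that span. A small median move, -0.4 kcal/mol: the allowance is what to mind; take the barrier at B3LYP/def2-SVP of a next step computed alike and add the median of its class; the barrier at B3LYP-D3(BJ)/def2-SVP should lie within 0.8 kcal/mol of that: the sum lay that near in eight of ten or more of the steps counted. If nothing is added, this step's barrier at B3LYP/def2-SVP is 0.4 kcal/mol off the one at B3LYP-D3(BJ)/def2-SVP; adding the median gives 91.9 kcal/mol and leaves 0.0 kcal/mol: within the allowance. The 118 steps counted include this step.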